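Which bonds have to be made and broken in `Fc1c(F)c(F)c([C:8]([C:4]2=[C:9]([CH3:3])CCC2)=[O:7])c(F)c1F>>Fc1c(F)c(F)c(/[C:8](=[C:4]2\CCC[C:9]2=[CH2:3])[OH:7])c(F)c1F`? H3-O7 is the bond to make and H3-C3 is the bond to break, and these two are the only bonds drawn as forming or breaking outright.

As drawn, from left to right, this step is a [1,5] sigmatropic shift of hydrogen from a methyl group, cis to the carbonyl group, to the oxygen of an enone or enal, giving a dienol.

What is the molecule on the left? `[CH3:3][C:9]1=[C:4]([C:8](=[O:7])c2c(F)c(F)c(F)c(F)c2F)CCC1` is a pentafluorophenyl ketone. Its carbonyl group, C8-O7, is attached at C4 of a cyclopentene ring, C9-C4 is the ring double bond, and the methyl carbon C3 stands on C9.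

What is the molecule on the right? `[CH2:3]=[C:9]1CCC/[C:4]1=[C:8](/[OH:7])c1c(F)c(F)c(F)c(F)c1F` is the dienol, built on a cyclopentane ring that carries two exocyclic double bonds on neighbouring ring carbons. One of them ends in the methylene carbon C3, and the other ends in C8, which bears the hydroxyl group.

What becomes of the bonds between the heavy atoms? C3-C9 rises to a double bond. C9-C4 drops to a single bond. C4-C8 rises to a double bond. C8-O7 drops to a single bond.

What sits at the reacting atoms? On the left, C3 bears three hydrogens, H3 among them; on the right it bears two, and the former H3 stands on O7. C8 carries the pentafluorophenyl ring on both sides. Across C4-C8 in the product, as drawn, O7 stands cis to C9.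

Both reaction energies are taken between the reactant and the product, each at its lowest located minimum, the reactant side's energy being taken off the product side's; the class is one in which one molecule becomes another; the level is B3LYP-D3(BJ)/def2-SVP in the gas phase, for geometries and harmonic frequencies too. For this step the calculation gives a reaction energy of 11.6 kcal/mol in electronic energy and of 12.3 kcal/mol with zero-point energy: its correction is +0.7 kcal/mol. Every vibration keeps some energy even at absolute zero, its zero-point energy; as many molecules leave as entered, and what changes is how stiff the vibrations are. Over all 14,077 computed steps in which one molecule becomes another, whatever their class, none larger than 26 non-hydrogen atoms, the corrections centre on a median of 0.0 kcal/mol, with four in five between -0.9 kcal/mol and +1.8 kcal/mol; so a step of no known class is estimated by its electronic reaction energy unchanged, with 1.8 kcal/mol as the margin. Narrowed to this class (153 counted steps) the median correction is +0.8 kcal/mol and four in five fall between +0.5 kcal/mol and +1.0 kcal/mol; this step lies inside that range. For a further step of the class: add 0.8 kcal/mol to its electronic reaction energy to obtain the one with zero-point energy; margin 0.3 kcal/mol, as far as that range reaches from the median; such a margin covers the correction alone and says nothing of how accurate either reaction energy is. Worked on this step, the rule by the count of molecules keeps 11.6 kcal/mol; computed: 12.3 kcal/mol; 0.7 kcal/mol apart, inside the count's margin of 1.8 kcal/mol. The class's rule, worked likewise: 11.6 kcal/mol plus 0.8 kcal/mol gives 12.4 kcal/mol, 0.1 kcal/mol from the computed 12.3 kcal/mol, inside the class's margin of 0.3 kcal/mol; on this step the class's rule is the closer of the two.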